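What can be read off the drawings before any calculation is consulted? The diazo compound is `CC(=O)[C:8](C)=[N+:7]=[N-:2]`. Its carbon C8 carries a methyl group and an acetyl group, N7 is the central nitrogen and N2 is the terminal one. The alkyne is `FC[C:9]#[CH:6]`. Its carbon C9 carries the fluoromethyl group, while C6 carries a hydrogen. C8 and N2 each have to find a bonding partner among the two alkyne carbons, and two matchings exist.

The substituted carbon at nitrogen path is drawn as `CC(=O)[C:8](C)=[N+:7]=[N-:2].FC[C:9]#[CH:6]>>CC(=O)[C@:8]1(C)[N:7]=[N:2][C:9](CF)=[CH:6]1`. Here C8-C6 and N2-C9 form, and the carbon with the fluoromethyl group ends up bonded to N2. The substituted carbon at carbon path is drawn as `CC(=O)[C:8](C)=[N+:7]=[N-:2].FC[C:9]#[CH:6]>>CC(=O)[C@@:8]1(C)[N:7]=[N:2][CH:6]=[C:9]1CF`. Here C8-C9 and N2-C6 form, and the same carbon ends up bonded to C8. Each product has a ring of five atoms, and on each path C8-N7 drops to a single bond and C6-C9 drops from a triple to a double bond.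

The drawings leave several things open. How far have the new bonds come at each transition state? What barrier does each path have from the shared starting molecules? And what, if anything, tells the two transition states apart?

Bonds come first, and the terms need fixing before any answer can be trusted: by bond order is meant the Wiberg bond order in the IAO basis, by charge the IAO charge, at B3LYP-D3(BJ)/def2-SVP. At each transition state the reacting atoms form a ring of five atoms, and the carbonyl group on C8 is s-trans in both. For the new bonds of the path with the substituted carbon at nitrogen, C8-C6 has made 32% of its change in bond order at the transition state of the substituted carbon at nitrogen path, and N2-C9 has made 23% of its change in bond order. Turning to the other path, C8-C9 has made 27% of its change in bond order at the transition state of the substituted carbon at carbon path, and N2-C6 has made 29% of its change in bond order.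

Next, the barriers, and a barrier means nothing until its terms are stated. Unless the sentence names something else, read every energy as electronic energy at ωB97M-V/def2-TZVP on geometries from B3LYP-D3(BJ)/def2-SVP in the gas phase and every barrier as measured from the separated molecules. From the substituted carbon at carbon path to the substituted carbon at nitrogen path the barrier in electronic energy above the separated molecules at ωB97M-V/def2-TZVP//B3LYP-D3(BJ)/def2-SVP in the gas phase goes down by 1.6 kcal/mol, from 15.3 kcal/mol to 13.7 kcal/mol. For the fork itself, the substituted carbon at nitrogen path is favoured over the substituted carbon at carbon path, of the paths computed.

A sceptic now asks what else can be said of each path. For the second pair of bonds, N2-C6 and C8-C9 are about equally far along at the transition state of the substituted carbon at carbon path. As for the place of the saddle points along the way, the transition state is early in both paths.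

What do the relaxed products at the two ends of the fork show? The reaction energy in electronic energy between the separate, relaxed molecules of the two sides at ωB97M-V/def2-TZVP//B3LYP-D3(BJ)/def2-SVP in the gas phase on the substituted carbon at carbon path, -52.0 kcal/mol, and that on the substituted carbon at nitrogen path, -51.7 kcal/mol, are about the same.

What of the charges on the reacting atoms? At the carbon of the diazo unit, the charge on C8 at the transition state of the substituted carbon at carbon path, -0.01 e, and that at the transition state of the substituted carbon at nitrogen path, 0.00 e, are about the same. At the terminal nitrogen, the charge on N2 at the transition state of the substituted carbon at nitrogen path, -0.09 e, is more negative than that at the transition state of the substituted carbon at carbon path, -0.06 e. For the alkyne carbons, the calculation has C6 with a charge of -0.23 e at the transition state of the substituted carbon at nitrogen path and C9 with a charge of -0.07 e. Alongside these it has C6 with a charge of -0.22 e at the transition state of the substituted carbon at carbon path and C9 with a charge of -0.08 e.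

One check remains: what barriers does the method behind the geometries give? The barrier in electronic energy above the separated molecules at B3LYP-D3(BJ)/def2-SVP in the gas phase on the substituted carbon at carbon path, 11.5 kcal/mol, and that on the substituted carbon at nitrogen path, 10.6 kcal/mol, are about the same.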